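What barrier does this step have, `COC(=O)CC[N+:2]([B-:4](F)(F)[CH2:3][CH:1]=[CH2:5])=[CH2:7]>>COC(=O)CC[N:2]([B:4](F)F)[CH2:7][CH2:5][CH:1]=[CH2:3]`, and where does it stand among steps of its class?

Start with the bonds: C5-C7 has to form and C3-B4 has to break. As drawn, from left to right, this step is a transfer of the allyl group from boron to the imine carbon within the adduct of an allylborane with an imine, over a ring of six, giving an aminoborane. Now take the reactant atom by atom. B4 carries a formal negative charge and bears two fluorines, the allyl group through C3, and N2. N2 carries a formal positive charge; it is double-bonded to C7, a methylene end, and also bears a chain of two methylene groups ending in a methyl ester. In the allyl group, C3 is a methylene joined to C1, and C1 is double-bonded to the terminal methylene C5. Three further bonds change as drawn: C5-C1 drops to a single bond, C1-C3 rises to a double bond, and N2-C7 drops to a single bond. At the saddle point the reacting atoms C1, C3, B4, N2, C7 and C5 form a ring of six, in the chair shape. In the product, `[CH2:3]=[CH:1][CH2:5][CH2:7][N:2](CCC(=O)OC)[B:4](F)F`, C7 bears C5, C3 is a terminal methylene, and B4 carries only its two fluorines and N2, with both formal charges gone.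

Barriers from the reactant at its lowest located minimum, in electronic energy, in the gas phase, on geometries optimised at B3LYP-D3(BJ)/def2-SVP. At B3LYP-D3(BJ)/def2-SVP this step's barrier is 6.0 kcal/mol, at ωB97M-V/def2-TZVP 9.0 kcal/mol: a move by +3.0 kcal/mol. For that change the class's median is +3.8 kcal/mol over 192 steps computed alike; eight of ten lie between +2.8 kcal/mol and +4.7 kcal/mol; this step lies inside that span. Take what B3LYP-D3(BJ)/def2-SVP gives for the barrier of a next step computed alike, add the class's median, and the result estimates the ωB97M-V/def2-TZVP barrier within an allowance of 1.0 kcal/mol: it held in eight of ten or more of these steps. Before anything is added, this step's two barriers stand 3.0 kcal/mol apart; after the median is added the sum, 9.8 kcal/mol, stands 0.8 kcal/mol away, within the allowance. This step is itself among the 192 steps counted.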